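Let me put two starting structures on the board: `N#C[C@@H:4]1[NH:9]C=N[CH2:3]1` and `C[C@H]1[O:10][C:5](=O)[CH:7]=[CH:8]1`.

The first reaction starts from a ring of five atoms, two of them nitrogens. Walk round it with me. C4 is a stereocentre that carries the hydrogen H4 and a cyano group. Its neighbour on one side is N9, a ring nitrogen with a hydrogen of its own. Then comes a carbon with one hydrogen, doubly bonded to the other ring nitrogen, and then the methylene carbon C3, which is bonded back to C4. You count five bonds to hydrogen in all: one on C4, one on N9, one on the carbon between the nitrogens and two on C3.

The second reaction starts from a ring of five atoms too, this time with a single oxygen in it. That oxygen is O10. On one side it is bonded to a stereocentre that carries a methyl group, on the other to the carbonyl carbon C5: the molecule is a cyclic ester, a lactone. From C5 the ring runs through C7 and C8, two carbons with one hydrogen each and a double bond between them, and C8 is bonded to the methyl-bearing carbon. Here you count six bonds to hydrogen: three in the methyl group, one on the carbon that bears it, one on C7 and one on C8.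

What does each ring become? The first reaction in full is `N#C[C@@H:4]1[NH:9]C=N[CH2:3]1>>[N-]=C=[C:4]=[NH+:9]/C=N\[CH3:3]`. The bond C4-H4 breaks and C3-H4 forms: the hydrogen leaves the carbon with the cyano group and lands on the methylene carbon beside it, which ends as a methyl group. The ring bond C4-C3 breaks, and the ring is open. C4-N9 rises to a double bond. You are left with a chain. At one end sits the methyl group on the imine nitrogen; at the other, C4 stands in a row of cumulated double bonds that runs from N9 to the nitrogen of the former cyano group. The drawing puts a positive formal charge on N9 and a negative one on that terminal nitrogen, and the starting structure had no formal charge at all. At the saddle point three of the four named atoms, C3, C4 and H4, form a ring, and N9 stands outside it.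

The second reaction in full is `C[C@H]1[O:10][C:5](=O)[CH:7]=[CH:8]1>>C[C@H]1[O:10][C@H:8]1[CH:7]=[C:5]=O`. O10-C5 breaks, which opens the ester, and O10-C8 forms, which ties the same oxygen to the other end of the old double bond. C7-C8 drops to a single bond and C5-C7 rises to a double bond. The product holds a ring of three atoms, an epoxide, in place of the ring of five. Its members are O10, C8 and the methyl-bearing carbon. From C8 hangs C7 with its hydrogen, doubly bonded to C5, and C5 keeps its carbonyl oxygen: a ketene group that the lactone did not have. At the saddle point the reacting atoms O10, C5, C7 and C8 form a ring of four atoms.

Now hold the two side by side. Both begin with a five-membered ring that has a heteroatom in it and one stereocentre, both open that ring, and both end with a carbon that holds two double bonds in a row. They part in much else. One ring is built on nitrogen and bears a cyano group, the other on oxygen and bears a methyl group. One product is a chain with two formal charges, the other keeps a ring and is drawn without charges. The atom that changes partners is a hydrogen in one case and an oxygen in the other.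

Read the lists of bonds once again with an eye on hydrogen: one or more of the bonds that form or break in the first reaction end at a hydrogen atom, in the second reaction none does; both start from one molecule and end as one.

The level is ωB97M-V/def2-TZVP on geometries from B3LYP-D3(BJ)/def2-SVP in the gas phase throughout; each barrier is counted from the minimum at the reactant end of the path. A frequency calculation at B3LYP-D3(BJ)/def2-SVP gives the zero-point and thermal terms; the temperature is 298.15 K. The barrier of the first reaction, kind by kind, in kcal/mol: 77.7 (electronic energy), 73.3 (with zero-point energy), 73.3 (enthalpy), 73.4 (free energy, harmonic, 1 atm), 73.3 (free energy, low modes after Grimme, 1 M). The barrier of the second reaction, kind by kind, in kcal/mol: 77.4 (electronic energy), 74.5 (with zero-point energy), 74.9 (enthalpy), 74.1 (free energy, harmonic, 1 atm), 74.1 (free energy, low modes after Grimme, 1 M). A move of the standard state from 1 atm to 1 M changes neither free-energy barrier: one species goes in and one saddle point comes out in each reaction. Apart from the standard state, the last step moves the first reaction's barrier by -0.1 and the second's by 0.0 kcal/mol: the low modes' treatment after Grimme.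

For the ring opening with its hydrogen transfer and the ring contraction to the epoxide, the calculation finds that in electronic energy and in free energy (low modes after Grimme, 1 M) alike the two barriers lie within 1.0 kcal/mol of each other. Next to each other again, the hydrogen transfer and the oxygen transfer, in the calculation: zero-point energy shifts the first reaction's barrier by -4.4 and the second reaction's by -2.9 kcal/mol; 1.5 kcal/mol lies between the two steps, and the lower one is the first reaction's. Go back to the starting drawings and to your counts of bonds to hydrogen, five in the nitrogen ring and six in the lactone; above 2,500 cm-1 the first reaction has five modes in the reactant and four at the saddle point, the second six and six; in both the first count equals the number of bonds to hydrogen atoms. Keep your eye on C4-H4, the bond to hydrogen that breaks: the modes above 2,500 cm-1 move the first reaction's barrier by -4.5 and the second's by -0.2 kcal/mol: the first reaction's part is the lower by 4.3 kcal/mol; all other modes together move the first's by +0.1 and the second's by -2.7 kcal/mol. Look once again at which drawing has a hydrogen on the move: the zero-point step is the lower where a hydrogen is among the atoms whose bonds form or break, as in 79 of 100 pairs of this kind. The modes above 2,500 cm-1 are the stretches of the bonds to hydrogen; in the first reaction the hydrogen whose bond breaks has no such stretch at the saddle point, and that stretch's zero-point energy comes off the barrier. Now put the carbon-to-carbon hydrogen transfer beside its computed relatives: -4.4 kcal/mol is the first reaction's zero-point step; the 830 reactions from one molecule, where a hydrogen goes from carbon to carbon, have a median of -3.7, with the first tenth at -5.2 and the last at -2.7 kcal/mol: it lies between the two tenths. Do the same for the lactone, whose four reacting atoms form a ring: the second reaction's zero-point step, -2.9 kcal/mol, lies between the first and the last tenth of the 2,894 reactions from one molecule with no hydrogen among the atoms whose bonds form or break, whose changing bonds close a ring of four: median -1.9, first and last tenth -3.3 and -0.8 kcal/mol.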